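`CCc1ccc[c:7](-[c:5]2[n:2][o:6][c:1](=O)[o:8]2)c1`

On the drawn structure, the benzene ring carries an ethyl group and, at C7, a five-membered ring joined through C5. The ethyl group stands meta to C7 and takes no part in any bond change. The five-membered ring is made of C5, N2, O6, C1 and O8. C5 is bound to C7 and sits between N2 and O8. N2 is bound to O6, O6 to C1, and C1 to O8. C1 also carries a carbonyl oxygen outside the ring. The neighbours of C5 are therefore the aryl carbon, a nitrogen and an oxygen, while C1 has only oxygens around it.

The reaction as drawn is `CCc1ccc[c:7](-[c:5]2[n:2][o:6][c:1](=O)[o:8]2)c1>>CCc1ccc[c:7]([N:2]=[C:5]=[O:8])c1.O=[C:1]=[O:6]`.

As drawn, from left to right, this step is a loss of carbon dioxide from a dioxazolone to an isocyanate (the Lossen type).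

Reading the two sides against each other tells you what has to move. On the right, N2 sits on C7, C5 stands between N2 and O8, and C1 has gone off with O6 and its carbonyl oxygen as carbon dioxide. So C7-N2 forms, C7-C5 breaks, N2-O6 breaks and C1-O8 breaks. C5-O8 rises to a double bond, and O6-C1 rises to a double bond. Three bonds break and one forms, and the aryl group ends up on nitrogen instead of carbon. The partner of N2 changes from O6 to C7.

From the structures one would expect the weak N2-O6 to give way first. The forecaster reasoned that its lengthening would create an electron demand at N2 and summon the aryl group, so that C7-N2 would change after it. The forecaster expected a large driving force to pull the transition state toward the reactant side. It argued that the aryl group would have to swing substantially before bonding to nitrogen. It concluded that the transition state would sit near the middle. The forecaster pictured a path in two stages: the ring would open and carbon dioxide would begin to leave in the first, and the aryl shift would finish in the second, after the barrier top. The forecaster reasoned that a ring of this type would need heating but no extreme conditions to fragment, and it put a figure on the barrier from that.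

Four things can now be checked: where the top of the climb lies, how high it is, which bonds move first, and what shape the path has. Energies are given in electronic energy at B3LYP-D3(BJ)/def2-SVP in the gas phase, unless something else is named, and a barrier is counted from the minimum at the reactant end of the path. Bond orders are Wiberg bond orders in the IAO basis and charges are IAO charges.

Where on the path does the top of the climb sit? The transition state comes at 34% of the stretch of the path in which the bonds change. Four bonds are worth reading off at that point: the new contact C7-N2, the old bond C7-C5, and the two ring bonds N2-O6 and C1-O8. 34% into the stretch of the path in which the bonds change, the electronic energy at B3LYP-D3(BJ)/def2-SVP in the gas phase stands at 42.2 kcal/mol above the minimum at the reactant end of the path; C7-N2 is 2.14 Å long (bond order 0.18), C7-C5 is 1.53 Å long (0.84), N2-O6 is 1.95 Å long (0.34), C1-O8 is 2.06 Å long (0.24).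

What does it cost to reach that point? The climb comes out as a barrier of 42.2 kcal/mol in electronic energy above the minimum at the reactant end of the path at B3LYP-D3(BJ)/def2-SVP in the gas phase. Beside it stands a barrier of 45.1 kcal/mol in electronic energy above the minimum at the reactant end of the path at ωB97M-V/def2-TZVP//B3LYP-D3(BJ)/def2-SVP in the gas phase. Now the height: the blind forecast of 33.0 kcal/mol for the barrier in electronic energy above the minimum at the reactant end of the path at B3LYP-D3(BJ)/def2-SVP in the gas phase lies 9.2 kcal/mol under the calculated value. For the place of the top on the path, the blind forecast that the transition state would be central holds: judged by how far the bond changes have come, the transition state is central.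

Which bonds move first? Take the two ring bonds, then the two bonds at C7. C1-O8 is half changed at 20% of the stretch of the path in which the bonds change, and N2-O6 is half changed at 27% of that stretch. By this measure, the expectation that N2-O6 would give way first does not hold: C1-O8 is ahead of it. C7-N2 is half changed at 57% of that stretch, and C7-C5 is half changed at 58% of that stretch. The saddle point itself can be read the same way: at the transition state, N2-O6 is further along than C7-N2, and C1-O8 is further along than C7-C5 at the transition state. Over the whole stretch, along the path C1-O8 changes before C7-N2, and along the path C7-C5 lags behind N2-O6. The blind forecast that N2-O6 would change before C7-N2 along the path holds: along the path N2-O6 changes before C7-N2. The forecast that the path would run in two stages does not hold: the path runs in one stage.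

What is left to look at is C7, which the drawing says must finish bound to N2, and whether anything still ties N2 to O6 or C1 to O8.

99% into the stretch of the path in which the bonds change, the electronic energy at B3LYP-D3(BJ)/def2-SVP in the gas phase stands at 18.0 kcal/mol below the minimum at the reactant end of the path; C7-N2 is 1.45 Å long (bond order 0.92), C7-C5 is 2.05 Å long (0.08), N2-O6 is 2.75 Å long (0.00), C1-O8 is 2.56 Å long (0.01). The point at 99% of that stretch is not the path's end: its energy stands 27.4 kcal/mol above the minimum at the product end of the path. The step as a whole has a reaction energy of -45.4 kcal/mol in electronic energy between the minima at the two ends of the path at B3LYP-D3(BJ)/def2-SVP in the gas phase.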